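Which bonds change when this diene gives up dihydrogen, and how high is the barrier?

Begin with what sits on the reacting atoms in the labelled reaction as drawn: `Fc1cc(F)cc([C:5]2=[CH:10][CH2:9][CH:7]=[CH:4][CH2:6]2)c1>>Fc1cc(F)cc(-[c:5]2[cH:10][cH:9][cH:7][cH:4][cH:6]2)c1.[H][H]`. As drawn, from left to right, this step is a loss of dihydrogen from a cyclohexa-1,4-diene to an arene.

The reactant has a six-membered carbon ring, and its atoms run C5, C10, C9, C7, C4, C6 in that order. C5 carries the ring's one substituent, a phenyl ring with a fluorine atom on each of its two meta positions. C5 has a double bond to C10, and C10 bears one hydrogen atom. C9 is a methylene carbon between C10 and C7, and one of its two hydrogen atoms is named H9. C7 has a double bond to C4, and each of these two carbons bears one hydrogen atom. C6 is the other methylene carbon, between C4 and C5, and one of its two hydrogen atoms is named H6. The two methylene carbons stand opposite each other across the ring. C6 has the aryl-bearing carbon C5 as a neighbour, while the neighbours of C9 bear hydrogen alone.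

Three bonds involve the named hydrogen atoms: H9-C9 breaks, C6-H6 breaks, and H9-H6 forms, which gives free dihydrogen. Within the ring, C9-C10, C9-C7, C5-C6 and C6-C4 gain double-bond character. C10-C5 and C4-C7, the two double bonds as drawn, drop in bond order. The other product is a biphenyl, and what is new in it is the benzene ring of C5, C10, C9, C7, C4 and C6, where C9 and C6 now bear one hydrogen atom each.

In this class one molecule passes through the saddle point; level, geometries and harmonic frequencies: B3LYP-D3(BJ)/def2-SVP, gas phase; both barriers count from the reactant at its lowest located minimum. Vibrations keep half a quantum each even at absolute zero: the zero-point energy; its change on the way to the saddle point goes into the barrier. This reaction's barrier: 46.3 kcal/mol in electronic energy, 41.7 kcal/mol with zero-point energy; the correction is -4.6 kcal/mol. Over 74 counted reactions of the class: a median of -4.6 kcal/mol, -5.0 kcal/mol to -4.4 kcal/mol for four in five. A margin of 0.4 kcal/mol around the electronic barrier less 4.6 kcal/mol took in at least four in five of these reactions: keep it for a further reaction. Here: 41.7 kcal/mol with the median correction, 41.7 kcal/mol by the calculation: 0.0 kcal/mol apart, inside the margin.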